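Which bonds between labelled atoms have to be made and broken in `O=[C:1]1[CH:3]=[C:7](C2OCCO2)[C@H:8]1F>>O=[C:1]=[CH:3]/[C:7](C1OCCO1)=[CH:8]\F`, and what is the molecule on each side?

The step drawn here, read from left to right, is an electrocyclic ring opening of a cyclobutenone to a vinylketene.

The bond that has to break is C1-C8, and no two atoms that start apart end up bonded to each other. The reactant is a four-membered carbocycle with one ketone carbonyl and one ring double bond. Its ring atoms are C1, C3, C7 and C8. C1 is the carbonyl carbon. C3 bears one hydrogen and a double bond to C7. C7 bears a dioxolane ring, five-membered with two oxygens, attached through the carbon between those oxygens. C8 bears one hydrogen and one fluorine, and it is a stereocentre with a defined configuration in the drawing. The product is an open chain. C1-C3 rises to a double bond, which gives C1 two double bonds, one to oxygen and one to C3. C3-C7 drops to a single bond. C7-C8 rises to a double bond, and C8 becomes the terminal alkene carbon of the chain, no longer a stereocentre. Fluorine and C3 stand cis across that new double bond, as drawn.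

The comparison is of electronic energies in the gas phase; one set of geometries, optimised at B3LYP-D3(BJ)/def2-SVP, serves both levels; a reaction energy is the difference between the reactant and the product, each at its lowest located minimum.

For this step the calculation gives a reaction energy of -9.3 kcal/mol at B3LYP-D3(BJ)/def2-SVP and of -6.0 kcal/mol at ωB97M-V/def2-TZVP: a shift of +3.3 kcal/mol.

For this class (919 counted steps), the same change of level shifts the reaction energy by +2.6 kcal/mol in the median, by +1.2 kcal/mol to +4.1 kcal/mol in eight of ten; this step is among those counted and lies inside that span.

On a further step of the class, add 2.6 kcal/mol to its reaction energy at B3LYP-D3(BJ)/def2-SVP to estimate the one at ωB97M-V/def2-TZVP, give or take 1.5 kcal/mol, that span's farthest reach from its median; such a margin covers the move from one level to the other and says nothing of the error left at the second.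

Applied to this step, the rule turns -9.3 kcal/mol into -6.7 kcal/mol (plus 2.6 kcal/mol); the value computed at ωB97M-V/def2-TZVP is -6.0 kcal/mol, a gap of 0.7 kcal/mol, inside the margin.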